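Six reacting atoms form the ring of the transition state in this reaction: `CC(=O)c1ccc([C:2]#[C:3][CH2:6][O:9][C:7](C)=[CH2:1])cc1>>CC(=O)c1ccc([C:2]([CH2:1][C:7](C)=[O:9])=[C:3]=[CH2:6])cc1`. Going round it, they are C1, C7, O9, C6, C3 and C2. In the reactant, C1 is a terminal methylene carbon doubly bonded to C7, which carries a methyl group and O9. O9 is bonded to the methylene carbon C6, C6 to C3, and C3 by a triple bond to C2; C2 carries the benzene ring with its para acetyl group.

Which bonds change? C1-C2 forms and O9-C6 breaks. C7-O9 rises to a double bond, and C1-C7 drops to a single bond. C6-C3 rises to a double bond. In the product, C2, C3 and C6 stand in a row joined by two double bonds, and C2 carries C1. As drawn, from left to right, this step is a propargyl Claisen-type [3,3]-sigmatropic rearrangement to an allene.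

What remains open is the height of the climb. How high is the saddle point above the reactant? Does that height stay the same when the kind of energy changes, and when the level of theory changes?

Several numbers can be quoted for one saddle point, each of them correct. Unless something else is named, barriers are counted from the reactant at its lowest located minimum and given in electronic energy, in the gas phase, at ωB97M-V/def2-TZVP//B3LYP-D3(BJ)/def2-SVP. On this footing the step faces a 33.0 kcal/mol barrier at ωB97M-V/def2-TZVP//B3LYP-D3(BJ)/def2-SVP in the gas phase, in electronic energy, above the reactant at its lowest located minimum.

What does zero-point energy do to that number? The step then faces a 31.1 kcal/mol barrier at ωB97M-V/def2-TZVP//B3LYP-D3(BJ)/def2-SVP in the gas phase, in electronic energy with zero-point energy, above the reactant at its lowest located minimum. The barrier, counted from the reactant at its lowest located minimum, falls by 1.9 kcal/mol when electronic energy with zero-point energy takes the place of electronic energy at B3LYP-D3(BJ)/def2-SVP in the gas phase.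

And in enthalpy? The enthalpy of activation is the difference in enthalpy between the saddle point and the reactant, the heat taken up in reaching the saddle point at constant pressure. The climb in enthalpy comes to a 30.8 kcal/mol barrier at ωB97M-V/def2-TZVP//B3LYP-D3(BJ)/def2-SVP in the gas phase, in enthalpy, above the reactant at its lowest located minimum. The barrier, counted from the reactant at its lowest located minimum, falls by 2.2 kcal/mol when enthalpy takes the place of electronic energy at B3LYP-D3(BJ)/def2-SVP in the gas phase.

And in free energy? The harmonic treatment of all modes gives a 32.5 kcal/mol barrier at ωB97M-V/def2-TZVP//B3LYP-D3(BJ)/def2-SVP in the gas phase, in free energy (harmonic, 1 atm), above the reactant at its lowest located minimum. The barrier, counted from the reactant at its lowest located minimum, moves by 0.5 kcal/mol when free energy (harmonic, 1 atm) takes the place of electronic energy at B3LYP-D3(BJ)/def2-SVP in the gas phase: the two values count as about the same. With the low modes handled apart, the step faces a 31.8 kcal/mol barrier at ωB97M-V/def2-TZVP//B3LYP-D3(BJ)/def2-SVP in the gas phase, in free energy (low modes after Grimme, 1 atm), above the reactant at its lowest located minimum. The barrier, counted from the reactant at its lowest located minimum, falls by 1.2 kcal/mol when free energy (low modes after Grimme, 1 atm) takes the place of electronic energy at B3LYP-D3(BJ)/def2-SVP in the gas phase.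

Does the standard state shift these numbers? At the other standard state the harmonic treatment gives a 32.5 kcal/mol barrier at ωB97M-V/def2-TZVP//B3LYP-D3(BJ)/def2-SVP in the gas phase, in free energy (harmonic, 1 M), above the reactant at its lowest located minimum, and the low-mode treatment gives a 31.8 kcal/mol barrier at ωB97M-V/def2-TZVP//B3LYP-D3(BJ)/def2-SVP in the gas phase, in free energy (low modes after Grimme, 1 M), above the reactant at its lowest located minimum.

What do other levels of theory make of the same structures? With the saddle point and the minima on both sides kept as optimised at B3LYP-D3(BJ)/def2-SVP, the barrier in electronic energy above the reactant at its lowest located minimum in the gas phase comes to 28.4 kcal/mol at B3LYP-D3(BJ)/def2-SVP, 30.3 kcal/mol at B3LYP/6-31G(d), 25.7 kcal/mol at B3LYP-D3(BJ)/6-31G(d), 34.2 kcal/mol at ωB97X-D/def2-SVP and 33.0 kcal/mol at ωB97M-V/def2-TZVP. Three of these levels can be read against the level of the geometries. Set against B3LYP-D3(BJ)/def2-SVP, B3LYP/6-31G(d)//B3LYP-D3(BJ)/def2-SVP raises the barrier, counted from the reactant at its lowest located minimum, by 1.9 kcal/mol; both barriers are in electronic energy in the gas phase. In the same way, set against B3LYP-D3(BJ)/def2-SVP, B3LYP-D3(BJ)/6-31G(d)//B3LYP-D3(BJ)/def2-SVP lowers the barrier, counted from the reactant at its lowest located minimum, by 2.7 kcal/mol; both barriers are in electronic energy in the gas phase. Likewise, set against B3LYP-D3(BJ)/def2-SVP, ωB97X-D/def2-SVP//B3LYP-D3(BJ)/def2-SVP raises the barrier, counted from the reactant at its lowest located minimum, by 5.8 kcal/mol; both barriers are in electronic energy in the gas phase.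

What lies at the other end of the path? The path closes with a reaction energy of -25.0 kcal/mol at B3LYP-D3(BJ)/def2-SVP in the gas phase, in electronic energy, between the minima at the two ends of the path. The step has a reaction energy of -24.2 kcal/mol at ωB97M-V/def2-TZVP//B3LYP-D3(BJ)/def2-SVP in the gas phase, in electronic energy, between the minima at the two ends of the path.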